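What sits at the reacting atoms of the two molecules? In `[CH:1]#[C:3]C`, which is propyne, the triple bond C1-C3 joins two different carbons: C1 is the terminal carbon and bears one hydrogen, while C3 bears a methyl group. In `[OH:4][S:7]c1c(F)c(F)c(F)c(F)c1F`, the sulfur S7 carries a pentafluorophenyl ring and the oxygen O4, and O4 carries the hydrogen H4. The ring has six carbons, and each one bears a fluorine except the carbon bonded to S7.

What reaction is drawn between them? The labelled equation is `C[C:3]#[CH:1].Fc1c(F)c(F)c([S:7][OH:4])c(F)c1F>>C[C:3](=[CH2:1])[S@:7](c1c(F)c(F)c(F)c(F)c1F)=[O:4]`

The step drawn here, read from left to right, is a syn addition of a sulfenic acid to an alkyne over five centres, giving the vinyl sulfoxide.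

Which bonds change, and between which atoms? Two bonds form and one breaks. O4-H4 breaks, and H4 passes to the terminal carbon, where C1-H4 forms. The new bond C3-S7 joins sulfur to the carbon that bears the methyl group. C1-C3 is drawn as a triple bond in the alkyne and as a double bond in the product.

What is new in the product, `[CH2:1]=[C:3](C)[S@@:7](=[O:4])c1c(F)c(F)c(F)c(F)c1F`? C1 is now a methylene end with two hydrogens, and C3 bears sulfur beside its methyl group. O4 has lost its hydrogen and is drawn doubly bonded to sulfur, which is a stereocentre with one configuration drawn.

Gas phase, electronic energies, barriers from the separated molecules; the geometries come from B3LYP-D3(BJ)/def2-SVP. This step's barrier reads 10.5 kcal/mol at B3LYP-D3(BJ)/def2-SVP and 12.0 kcal/mol at B3LYP-D3(BJ)/def2-TZVP, a move by +1.5 kcal/mol. The moves of 338 steps computed alike in its class have the median +1.7 kcal/mol; between +1.2 kcal/mol and +2.8 kcal/mol fall eight of ten moves: this step lies inside that span. Take what B3LYP-D3(BJ)/def2-SVP gives for the barrier of a next step computed alike, add the class's median, and the result estimates the B3LYP-D3(BJ)/def2-TZVP barrier within an allowance of 1.1 kcal/mol: for eight of ten or more of the counted steps the allowance was enough. With no median added, this step's two barriers, 10.5 kcal/mol and 12.0 kcal/mol, are 1.5 kcal/mol apart; the sum comes to 12.2 kcal/mol with the median, 0.2 kcal/mol away: within the allowance. This step is one of the 338 steps counted.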